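Two molecules meet here: the azide `CS(=O)(=O)[N:2]=[N+:3]=[N-:8]` and the alkene `COC[CH:5]=[C:1](C)C`. In the azide, a methylsulfonyl group sits on N2, N3 stands in the middle of the nitrogen chain, and N8 is the terminal nitrogen with no substituent. In the alkene, C1 carries two methyl groups, while C5 carries one hydrogen and a methoxymethyl group.

Which nitrogen goes to which carbon? The two ends of the azide can lie across C1 and C5 in two ways. On the path called methyl-bearing carbon at substituted nitrogen, N2-C1 and N8-C5 form: `CS(=O)(=O)[N:2]=[N+:3]=[N-:8].COC[CH:5]=[C:1](C)C>>COC[C@@H:5]1[N:8]=[N:3][N:2](S(C)(=O)=O)[C:1]1(C)C`. The product is `COC[C@@H:5]1[N:8]=[N:3][N:2](S(C)(=O)=O)[C:1]1(C)C`. On the path called methyl-bearing carbon at terminal nitrogen, N2-C5 and N8-C1 form: `CS(=O)(=O)[N:2]=[N+:3]=[N-:8].COC[CH:5]=[C:1](C)C>>COC[C@@H:5]1[N:2](S(C)(=O)=O)[N:3]=[N:8][C:1]1(C)C`. The product is `COC[C@@H:5]1[N:2](S(C)(=O)=O)[N:3]=[N:8][C:1]1(C)C`. Each product is a ring of five atoms. On either path two bonds form, C1-C5 drops to a single bond and N2-N3 drops to a single bond. At the transition state the reacting atoms form a ring of five atoms on either path.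

What could be said of the choice from the structures alone? The forecaster reasoned that the sulfonyl group would pull density out of the nitrogen chain and make the azide a strong acceptor. It reasoned that this accepting character would be concentrated on N8. The forecaster thought that C5 would be the nucleophilic end of the alkene. It reasoned that C1 would be the electrophilic end because its two methyl groups would stabilize positive charge. The forecaster pictured C5 reaching toward N8 and C1 pairing with the sulfonyl-bearing N2. The forecaster expected that the methyl-bearing carbon at substituted nitrogen path would have the lower barrier.

The level is ωB97M-V/def2-TZVP//B3LYP-D3(BJ)/def2-SVP in the gas phase and the energies are given in electronic energy, unless something else is named; a barrier is counted from the separated molecules. The blind forecast that the methyl-bearing carbon at substituted nitrogen path would have the lower barrier does not hold: the barrier in electronic energy above the separated molecules at ωB97M-V/def2-TZVP//B3LYP-D3(BJ)/def2-SVP in the gas phase on the methyl-bearing carbon at substituted nitrogen path, 17.0 kcal/mol, and that on the methyl-bearing carbon at terminal nitrogen path, 17.4 kcal/mol, are about the same.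

Next come the saddle points themselves, and bond orders are Wiberg bond orders in the IAO basis and charges are IAO charges, at B3LYP-D3(BJ)/def2-SVP. How far apart do the reacting atoms stand there? Start with the pairing of N2 with C1 and N8 with C5, where N2-C1 at the transition state of the methyl-bearing carbon at substituted nitrogen path, 2.28 Å, is longer than N8-C5, 2.14 Å. Then comes the pairing of N2 with C5 and N8 with C1, where N2-C5 at the transition state of the methyl-bearing carbon at terminal nitrogen path, 2.22 Å, is longer than N8-C1, 2.08 Å. The transition state is early in both paths.

How do the two barriers stand against each other? The barrier in electronic energy above the separated molecules at ωB97M-V/def2-TZVP//B3LYP-D3(BJ)/def2-SVP in the gas phase of the methyl-bearing carbon at terminal nitrogen path and that of the methyl-bearing carbon at substituted nitrogen path lie 0.4 kcal/mol apart, which counts as about the same. The methyl-bearing carbon at substituted nitrogen path and the methyl-bearing carbon at terminal nitrogen path lie too close to name a winner.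

What do the charges at the two saddle points show? For the sulfonyl-bearing nitrogen, the charge on N2 at the transition state of the methyl-bearing carbon at terminal nitrogen path, -0.48 e, is more positive than that at the transition state of the methyl-bearing carbon at substituted nitrogen path, -0.51 e. For the terminal nitrogen of the chain, the charge on N8 at the transition state of the methyl-bearing carbon at substituted nitrogen path, -0.12 e, and that at the transition state of the methyl-bearing carbon at terminal nitrogen path, -0.14 e, are about the same. On the alkene carbons, the pairing of N2 with C1 shows a charge of 0.12 e on C1 at the transition state of the methyl-bearing carbon at substituted nitrogen path and a charge of -0.17 e on C5. The pairing of N2 with C5 shows a charge of 0.04 e on C1 at the transition state of the methyl-bearing carbon at terminal nitrogen path and a charge of -0.08 e on C5.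

What of the two products? They differ in the neighbour of the sulfonyl-bearing nitrogen: the carbon with the two methyl groups in one ring, the carbon with the methoxymethyl group in the other. For these two rings, the reaction energy in electronic energy between the separate, relaxed molecules of the two sides at ωB97M-V/def2-TZVP//B3LYP-D3(BJ)/def2-SVP in the gas phase on the methyl-bearing carbon at substituted nitrogen path, -34.1 kcal/mol, and that on the methyl-bearing carbon at terminal nitrogen path, -34.7 kcal/mol, are about the same.

One last question: how do the two barriers stand with the method that gave the geometries? The barrier in electronic energy above the separated molecules at B3LYP-D3(BJ)/def2-SVP in the gas phase on the methyl-bearing carbon at substituted nitrogen path, 9.3 kcal/mol, is higher than that on the methyl-bearing carbon at terminal nitrogen path, 8.0 kcal/mol.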